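Start with what hangs on the ring of the ketone `COc1ccc([C:1]2=[CH:7][CH2:6][C:2](=[O:4])[C@@H:8]2C)cc1`. C1 carries a para-methoxyphenyl group and is joined by a double bond to C7, which bears one hydrogen. C6 is a methylene group between C7 and the carbonyl carbon C2. C2 has O4 as its ketone oxygen and bears no hydrogen. C8 bears one hydrogen and a methyl group, is a stereocentre as drawn, and links C2 back to C1. The ring is five-membered and all carbon: C1, C7, C6, C2 and C8. The carbonyl carbon is therefore flanked by a methylene group on one side and a methyl-bearing carbon on the other, and the aryl group stands on the alkene carbon next to C8. The step as drawn is `COc1ccc([C:1]2=[CH:7][CH2:6][C:2](=[O:4])[C@@H:8]2C)cc1>>COc1ccc(/[C:1]([CH:7]=[CH2:6])=[CH:8]\C)cc1.[C-:2]#[O+:4]`. As drawn, from left to right, this step is a cheletropic loss of carbon monoxide from a cyclic ketone to a diene.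

Two ring bonds break, both at the carbonyl carbon: C6-C2 breaks and C8-C2 breaks. C2 and O4 leave as `[C-]#[O+]`, and the ketone's double bond between them is drawn as a triple bond in that molecule. In the carbon chain left behind, C6-C7 rises to a double bond, C1-C8 rises to a double bond, and C7-C1 drops to a single bond. The open-chain diene `[CH2:6]=[CH:7]/[C:1](=[CH:8]/C)c1ccc(OC)cc1` has a terminal methylene at C6, and the stereocentre at C8 is gone. C8 is now an alkene carbon, and its methyl group stands cis to the aryl group on C1 across the new double bond.

Both barriers are electronic energies in the gas phase, counted from the reactant at its lowest located minimum, on geometries from B3LYP-D3(BJ)/def2-SVP. Between B3LYP-D3(BJ)/def2-SVP and B3LYP-D3(BJ)/def2-TZVP this step's barrier moves by -3.9 kcal/mol: from 53.8 kcal/mol to 49.9 kcal/mol. That move has a median of -3.5 kcal/mol in its class (378 steps computed alike) and runs from -4.0 kcal/mol to -2.7 kcal/mol in eight of ten: this step lies inside that span. In eight of ten or more of these steps the class's median, added to the barrier at B3LYP-D3(BJ)/def2-SVP, gave the barrier at B3LYP-D3(BJ)/def2-TZVP to within 0.8 kcal/mol: on a next step of the class computed alike allow for that much. For this step the sum is 50.3 kcal/mol and the barrier at B3LYP-D3(BJ)/def2-TZVP 49.9 kcal/mol: 0.4 kcal/mol apart, within the allowance.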